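`C=C[C:8]#[N+:5][O-:1].FC(F)[C:4](C1CC1)=[O:7]`

What does one group on C8 do to this ring closure? I start with the vinyl member, drawn in full: `C=C[C:8]#[N+:5][O-:1].FC(F)[C:4](C1CC1)=[O:7]>>C=C[C:8]1=[N:5][O:1][C@@:4](C(F)F)(C2CC2)[O:7]1`. The other member has a trifluoromethyl group on that same carbon: `[O-:1][N+:5]#[C:8]C(F)(F)F`. Its partner is the same ketone, `[O:7]=[C:4](C(F)F)C1CC1`. I read the drawing now. C8-O7 forms and O1-C4 forms, two new bonds in the same step. O7-C4 drops to a single bond, and N5-C8 drops from a triple to a double bond. C8, N5, O1, C4 and O7 close into a ring of five atoms. C4 keeps its cyclopropyl ring and its difluoromethyl group in both members. The varied group is attached directly to C8, an atom that gains a bond. That placing is settled. Three things stay open. How high is each barrier? How does each new bond look at the saddle point? Where does the step end?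

Barrier next. Here the level is ωB97M-V/def2-TZVP//B3LYP-D3(BJ)/def2-SVP in the gas phase, energies are told in electronic energy and a barrier is measured from the separated molecules, save where something else is named. In the calculation, from the vinyl member to the trifluoromethyl member the barrier in electronic energy above the separated molecules at ωB97M-V/def2-TZVP//B3LYP-D3(BJ)/def2-SVP in the gas phase goes up by 4.2 kcal/mol, from 9.8 kcal/mol to 14.0 kcal/mol. That is my starting fact. Now I go to the two transition states, one bond at a time. The bond orders are of Wiberg's kind, in the IAO basis and the charges are IAO charges, at B3LYP-D3(BJ)/def2-SVP. The group stands on C8. The next bond to ask about is C8-O7. I compare the two members: C8-O7 at the transition state of the trifluoromethyl member, 1.91 Å, is shorter than that bond at the transition state of the vinyl member, 1.97 Å. Then O1-C4, the other new bond. Here O1-C4 at the transition state of the vinyl member, 2.10 Å, is shorter than that bond at the transition state of the trifluoromethyl member, 2.24 Å. I take each member on its own now. Within the vinyl member, O1-C4 at the transition state of the vinyl member, 2.10 Å, is longer than C8-O7, 1.97 Å, and O1-C4 and C8-O7 are about equally far along at the transition state of the vinyl member. Within the trifluoromethyl member, O1-C4 at the transition state of the trifluoromethyl member, 2.24 Å, is longer than C8-O7, 1.91 Å. On position along the path, the transition state is early in both members.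

Now the charges. I begin with the carbon of the new bond to O7: the charge on C8 at the transition state of the vinyl member, 0.18 e, is more positive than that at the transition state of the trifluoromethyl member, 0.09 e. Then its oxygen: the charge on O7 at the transition state of the trifluoromethyl member, -0.40 e, is more positive than that at the transition state of the vinyl member, -0.44 e. At the other pair of atoms, the two members are about the same in the charge on O1 and the charge on C4, all at the transition state. Now the end of the path, the finished ring. There the reaction energy in electronic energy between the separate, relaxed molecules of the two sides at ωB97M-V/def2-TZVP//B3LYP-D3(BJ)/def2-SVP in the gas phase for the trifluoromethyl member, -41.2 kcal/mol, is lower than that for the vinyl member, -39.6 kcal/mol. One check on the energies, from the method that built the geometries. With that method, the barrier in electronic energy above the separated molecules at B3LYP-D3(BJ)/def2-SVP in the gas phase for the trifluoromethyl member, 10.8 kcal/mol, is higher than that for the vinyl member, 7.4 kcal/mol. Which distance at the transition state goes with the barrier in this pair? In this pair the lower barrier in electronic energy above the separated molecules at ωB97M-V/def2-TZVP//B3LYP-D3(BJ)/def2-SVP in the gas phase goes with the shorter O1-C4 distance at the transition state.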